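The bonds to be made and broken are read from the two sides of `C[C:1](=[CH2:3])[C-:9](c1ccc([N+](=O)[O-])cc1)[N+:4](C)=[CH2:8]>>C[C:1]1=[C:9](c2ccc([N+](=O)[O-])cc2)[N:4](C)[CH2:8][CH2:3]1`. The step drawn here, read from left to right, is a 1,5-electrocyclisation of a C-vinyl azomethine ylide. C8-C3 forms, and it is the one bond that appears between atoms unconnected in the reactant. C9-C1 rises to a double bond. N4-C8 drops to a single bond, and C1-C3 drops to a single bond. The reactant is an open chain of five heavy atoms in the order C3, C1, C9, N4, C8, and both ends of that chain, C3 and C8, are methylene carbons with two hydrogens each. C1 carries a methyl group and no hydrogen. C9 also has no hydrogen; it bears the formal negative charge of the chain and a phenyl ring with a nitro group para to C9. The nitro group has formal charges of its own, one positive on nitrogen and one negative on oxygen. N4 bears the formal positive charge of the chain and a methyl group. In the product the five chain atoms make up a five-membered ring, in which C3 and C8 are neighbours and N4 stands between C8 and C9. N4 is bonded to three carbons, C8, C9 and its methyl carbon, and neither N4 nor C9 carries a formal charge there. As its zero a barrier has the reactant at its lowest located minimum; the geometries are those optimised in the gas phase, and a solvent model enters by single-point energies on them; one level serves throughout, B3LYP-D3(BJ)/def2-SVP, and the energies are electronic. For this step a barrier of 14.1 kcal/mol in a conductor-like polarizable continuum model of acetonitrile stands beside one of 13.4 kcal/mol in the SMD (solvation model based on density) continuum model of acetonitrile, and the shift is -0.7 kcal/mol. Looking at all 169 counted steps of this class, eight of ten shifts lie from -0.6 kcal/mol to -0.3 kcal/mol, around a median of -0.5 kcal/mol; this step, itself counted, lies below that span. With a further step of the class in view, the barrier in the SMD model of acetonitrile is estimated as the one in the conductor-like model of acetonitrile less 0.5 kcal/mol, the margin being 0.2 kcal/mol, the span's greatest distance from the median; the margin is as wide as the shift scatters in the class and says nothing of a model's accuracy. Carried out on this step, the rule gives 14.1 kcal/mol less 0.5 kcal/mol, that is 13.6 kcal/mol; the calculation in the SMD model of acetonitrile gives 13.4 kcal/mol, so that 0.2 kcal/mol lies between the two, inside the margin; with nothing taken off the gap would be 0.7 kcal/mol; the margin goes by the span's longer side, so a step past the end that lies nearer the median may still be inside it.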